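Which bonds have to be made and which broken when this trifluoromethyl pyrone meets this thiophene-bearing alkyne?

Let us start from the drawing: `O=c1o[cH:2][c:4](C(F)(F)F)[cH:8][cH:3]1.c1csc([C:7]#[CH:9])c1>>O=C1O[C@@H:2]2[C:4](C(F)(F)F)=[CH:8][C@H:3]1[CH:9]=[C:7]2c1cccs1`.

The step drawn here, read from left to right, is a Diels-Alder reaction of a 2-pyrone with an alkyne.

Two new bonds have to be made: C3-C9 and C2-C7. Nothing has to break as drawn; the other changes are changes of bond order.

Look at the pyrone. It is a six-membered ring of the ring oxygen, the carbonyl carbon and four further carbons. Going round from the oxygen you meet C2, with one hydrogen, then C4, with the trifluoromethyl group, then C8 and C3, each with one hydrogen, and C3 is joined to the carbonyl carbon. The double bonds of the diene are drawn at C4-C2 and C3-C8, with the single bond C8-C4 between them.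

The alkyne has the triple bond C9-C7. C9 is its terminal carbon, with one hydrogen, and C7 carries the thiophene ring through the ring carbon next to sulfur.

C2, next to the ring oxygen, bonds to C7, and C3, next to the carbonyl carbon, bonds to C9. C4-C2 and C3-C8 each drop to a single bond, C8-C4 rises to a double bond, and C9-C7 ends as a double bond.

In the product, C2 and C3 are stereocentres, each bearing one hydrogen, and three two-atom bridges join them: the ring oxygen with the carbonyl carbon, C4 with C8, and C7 with C9. The trifluoromethyl group on C4 and the thiophene ring on C7 stand on two neighbours of C2.

The zero of every barrier is the separated molecules; the level is B3LYP-D3(BJ)/def2-SVP throughout, and the kind of energy is electronic; the geometries are those optimised in the gas phase, and a solvent model enters by single-point energies on them. From the gas phase to a conductor-like polarizable continuum model of toluene this step's barrier goes from 17.5 kcal/mol to 18.3 kcal/mol, a shift of +0.8 kcal/mol with the change of medium. Looking at all 389 counted steps of this class, the shift of the barrier has +0.7 kcal/mol as its median and +0.3 kcal/mol to +1.2 kcal/mol as the span of eight in ten; this step is one of the counted; it lies within that span. When a further step of the class is taken up, the barrier in the conductor-like model of toluene is estimated as the one in the gas phase plus 0.7 kcal/mol, in most cases within 0.5 kcal/mol, the farthest that the span runs from its median; no error of a continuum model is in that margin, only the spread of the shift; more than half of the median shift is margin here (0.5 kcal/mol of 0.7 kcal/mol): the direction carries to a further step, the size much less so. With this step's own numbers the rule reads 17.5 kcal/mol plus 0.7 kcal/mol, or 18.2 kcal/mol, and the calculation in the conductor-like model of toluene has 18.3 kcal/mol, so that 0.1 kcal/mol lies between the two, inside the margin; with nothing added the gap would be 0.8 kcal/mol.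

How often such an estimate holds was counted on some computed cases of the class; for further cases it may hold less often.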